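In `[H]/N=[C:3](/C)[C:9](=C)[C:5](=C)[OH:7]>>[H]/N=[C:3](/C)[OH:7].C=[C:5]=[C:9]=C`, C9 bears a methylene end and stands between C3, an imine carbon with a methyl group, and C5, which bears another methylene end and the hydroxyl oxygen O7. Sorted by what happens to the bonds, this step stands with steps that start from one molecule, from two public data sets, recomputed alike, in which likewise a carbon-oxygen bond forms, a carbon-carbon bond breaks, a carbon-oxygen bond breaks and a carbon-carbon single bond becomes a double bond. The sorting looks at the changing bonds and at which of them share an atom, at nothing beyond in the molecule; the members hold up to 10 non-hydrogen atoms. The reactant is a butadiene with C5 and C9 as its two inner carbons, joined by a single bond as drawn. C3 holds a double bond to a nitrogen that bears one hydrogen. C3 and O7 share no bond in the reactant; the path between them runs through C9 and C5. In this step the new C3-O7 bond forms, C9-C3 breaks and C5-O7 breaks. C5-C9 rises to a double bond. At the saddle point C3, C9, C5 and O7 form a ring of four atoms. One molecule gives two: `[H]/N=[C:3](/C)[OH:7]`, in which C3 now bears the hydroxyl oxygen in place of C9, and `C=C=C=C`, a chain of four carbons with three double bonds in a row. Electronic energies in the gas phase, barriers from the minimum at the reactant end of the path; both levels on geometries from B3LYP-D3(BJ)/def2-SVP. At B3LYP/def2-SVP this step's barrier is 93.4 kcal/mol, at B3LYP-D3(BJ)/def2-SVP 93.8 kcal/mol: a move by +0.4 kcal/mol. Of its class 343 steps are computed alike: for them that move has a median of -0.1 kcal/mol, and eight of ten lie between -0.8 kcal/mol and +0.4 kcal/mol: this step lies at the upper edge of that span. A small median move, -0.1 kcal/mol: the allowance is what to mind; for a next step of this class computed alike, add the class's median to its barrier at B3LYP/def2-SVP and allow 0.7 kcal/mol either way for the barrier at B3LYP-D3(BJ)/def2-SVP: in the class itself that held for eight of ten or more of the steps. Taken as it is, this step's barrier at B3LYP/def2-SVP misses the one at B3LYP-D3(BJ)/def2-SVP by 0.4 kcal/mol; adding the median gives 93.3 kcal/mol and leaves 0.5 kcal/mol: within the allowance; on this step the median added makes the miss larger, not smaller. This step belongs to the 343 steps counted.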